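Look at `COC/[CH:5]=[CH:8]/[O:9][CH2:1][CH:3]=[CH2:7]` and tell me what you find around the reacting atoms. C5 carries a methoxymethyl group and is joined by a double bond to C8, which holds O9. The double bond between C5 and C8 is drawn trans. From O9 an allyl chain runs on: C1 is a methylene carbon, C3 bears one hydrogen, and C7 is the methylene end of the second double bond. Neither C1 nor C7 carries a substituent.

What has to happen? The whole change is `COC/[CH:5]=[CH:8]/[O:9][CH2:1][CH:3]=[CH2:7]>>COC[C@H:5]([CH2:7][CH:3]=[CH2:1])[CH:8]=[O:9]`. C5-C7 forms and O9-C1 breaks. C8-O9 rises to a double bond and C1-C3 rises to a double bond. C5-C8 drops to a single bond and C3-C7 drops to a single bond. The atoms C1, C3, C7, C5, C8 and O9 make a ring of six at the transition state.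

What separates the two paths, then? Both start from this reactant, make and break the same bonds, and end at `C=CC[C@H](C=O)COC`. They go by two names, given by the shape of that ring: chair on one path, boat on the other.

From the structures alone, what would you say? The forecaster reasoned that the boat would bring C3 and C8 over one another. It thought that the bonds flanking O9-C1 and C5-C7 would be eclipsed in the boat and staggered in the chair. The forecaster took the methoxymethyl group to point outward in the chair and, mistakenly, to stand flagpole-like in the boat, where the flagpole positions are on C3 and C8 and the group still points outward. The forecaster expected that the chair path would have the lower barrier. The forecaster thought that the gap should be that of a lightly substituted system of this kind, plus some extra from that group.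

What follows is electronic energy at ωB97M-V/def2-TZVP on geometries from B3LYP-D3(BJ)/def2-SVP in the gas phase wherever nothing else is named, with each barrier counted from the reactant at its lowest located minimum. The blind forecast that the chair path would have the lower barrier holds: the barrier in electronic energy above the reactant at its lowest located minimum at ωB97M-V/def2-TZVP//B3LYP-D3(BJ)/def2-SVP in the gas phase on the chair path, 32.6 kcal/mol, is lower than that on the boat path, 36.9 kcal/mol. On the size of the gap, the blind forecast of 6.0 kcal/mol for the gap by which the chair path would lie below the other, both barriers taken in electronic energy above the reactant at its lowest located minimum at ωB97M-V/def2-TZVP//B3LYP-D3(BJ)/def2-SVP in the gas phase, came out 1.7 kcal/mol too large, which counts as a hit.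

How do the two transition states look from inside? The bond orders are of Wiberg's kind, in the IAO basis, at B3LYP-D3(BJ)/def2-SVP. Take the chair path now: the optimised structure has C5-C7 at 2.34 Å and O9-C1 at 1.92 Å at the chair transition state. In bond order, C5-C7 has covered 32% of the way to its product bond order, and O9-C1 has covered 54% of the way to its product bond order. Which of the two bonds has moved further? At the chair transition state, O9-C1 is further along than C5-C7.

Now the boat path, where the saddle point has C5-C7 at 2.43 Å and O9-C1 at 2.00 Å at the boat transition state. Its bond orders tell you that C5-C7 has covered 27% of the way to its product bond order, while O9-C1 has covered 60% of the way to its product bond order. The same question again: at the boat transition state, C5-C7 is less advanced than O9-C1.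

Where do these saddle points stand on the way from reactant to product? The transition state is central in both paths. And the end of the road? Both paths reach one product, and the reaction energy in electronic energy between the separate, relaxed molecules of the two sides at ωB97M-V/def2-TZVP//B3LYP-D3(BJ)/def2-SVP in the gas phase on the chair path, -17.7 kcal/mol, and that on the boat path, -17.7 kcal/mol, are about the same.

Now set the two barriers side by side: the barrier in electronic energy above the reactant at its lowest located minimum at ωB97M-V/def2-TZVP//B3LYP-D3(BJ)/def2-SVP in the gas phase of the boat path lies 4.3 kcal/mol above that of the chair path. The chair path is favoured over the boat path, of the paths computed. How far does the comparison hang on the method? Look at the energies from the geometry optimisation: the barrier in electronic energy above the reactant at its lowest located minimum at B3LYP-D3(BJ)/def2-SVP in the gas phase on the chair path, 27.4 kcal/mol, is lower than that on the boat path, 30.2 kcal/mol.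

Where do the two saddle points differ? Begin at the oxygen end of the ring, where O9-C1 at the chair transition state, 1.92 Å, is shorter than that bond at the boat transition state, 2.00 Å. In bond order, the share of its change in bond order that O9-C1 has made at the chair transition state, 54%, is smaller than that at the boat transition state, 60%. At the carbon end, the share of its change in bond order that C5-C7 has made at the chair transition state, 32%, and that at the boat transition state, 27%, are about the same. And the distance there? C5-C7 at the chair transition state, 2.34 Å, is shorter than that bond at the boat transition state, 2.43 Å.

Does that distance go with the barrier in this pair?

In this pair the lower barrier in electronic energy above the reactant at its lowest located minimum at ωB97M-V/def2-TZVP//B3LYP-D3(BJ)/def2-SVP in the gas phase goes with the shorter C5-C7 distance at the transition state.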